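Notes to self on `C=[C:1](C)[C:3](C)=O.N[CH:9]=[O:6]>>C=[C:1](C)[C@H:9](N)[O:6][C:3](C)=O`. Reading the structures as drawn: in `C=[C:1](C)[C:3](C)=O`, C1 is the inner alkene carbon, carrying a methyl group, a terminal methylene and the acetyl carbon C3. C3 has its own methyl group and a carbonyl oxygen. In `N[CH:9]=[O:6]`, C9 carries one hydrogen and the amino group and is double-bonded to O6. In the product `C=[C:1](C)[C@H:9](N)[O:6][C:3](C)=O`, C9 sits between C1 and O6, and O6 bridges to C3, so an acetate ester hangs on a carbon that also bears the amino group and the isopropenyl group.

The bookkeeping: C1-C9 forms, C3-O6 forms, C3-C1 breaks, and C9-O6 drops to a single bond. The reacting atoms C1, C3, O6 and C9 make a ring of four atoms at the transition state.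

What would one guess with only the drawings? The forecaster reasoned that the amino group should push electron density toward O6 and leave C9 a poor electrophile. It thought that C3 could take up O6 readily. The forecaster argued that C1 would have to depart like a vinyl anion, so it expected C1-C9 to be less advanced than C3-O6 at the saddle point. For the energy, the forecaster expected poor overlap in a four-centre exchange and a costly cleavage between two trigonal carbons. It reasoned that the polar match of O6 with C3 should help somewhat.

The RGD1 data set gives the saddle point and the energies: electronic energies at B3LYP-D3/TZVP in the gas phase, each side as the set optimised it, each molecule on its own. Ours, on the set's geometries, are the bond orders (Wiberg, IAO basis) and the IAO charges, at B3LYP-D3(BJ)/def2-SVP. The set assigned the saddle point to this reaction with a trained classifier, and it reports no path followed from it at a DFT level.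

The optimised saddle point has 2.06 Å for C1-C9 and 1.59 Å for C3-O6 and 1.94 Å for C3-C1 at the transition state. For the carbon-carbon contact: the forecast of 2.10 Å for C1-C9 came out 0.04 Å too long, which counts as a hit. The forecast of 1.55 Å for C3-O6 came out 0.04 Å too short, which counts as a hit.

How far has each bond come? In bond-order terms, C1-C9 stands at 38% of its change in bond order, and C3-O6 stands at 59% of its change in bond order. For the breaking bond, C3-C1 stands at 53% of its change in bond order. Turning to the two forming bonds side by side: the blind forecast that C3-O6 would be further along than C1-C9 at the transition state has the numbers leaning in its favour: they put C3-O6 ahead, though not by enough on every measure for a firm call. On where the saddle point lies between the two sides: the three forming and breaking bonds have made 50% of their change in bond order on average at the transition state, and the transition state is central. The old carbonyl shows C9-O6 with a bond order of 1.11 at the transition state.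

Now the energies. The calculation finds a 64.0 kcal/mol barrier above the separate reactants. As for the height, the blind forecast of 82.0 kcal/mol for the barrier came out 18.0 kcal/mol too high. Comparing the two sides gives a reaction energy that comes to -5.3 kcal/mol. The way back has a 69.2 kcal/mol reverse barrier above the product.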